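Let us put the reaction on the board: `C1CC1[NH2+:3][BH3-:4].Fc1ccccc1[N:5]=[CH2:8]>>C1CC1[NH:3][BH2:4].Fc1ccccc1[NH:5][CH3:8]`. On the left stands `C1CC1[NH2+:3][BH3-:4]`, where B4 carries H4 and N3 carries H3 and a cyclopropyl ring. Beside it stands `Fc1ccccc1[N:5]=[CH2:8]`, with a 2-fluorophenyl group on N5 and a methylene end at C8. Our second member keeps the cyclopropyl partner and swaps the other one for `COC(=O)C[N:5]=[CH2:8]`, where a (methoxycarbonyl)methyl group stands on N5. Two bonds form, H3-N5 and H4-C8, and two break, H3-N3 and B4-H4. The one change we have made sits directly on N5, which receives H3, and C8, next to N5, receives H4.

What would someone reading only these drawings say about the barrier? The forecaster reasoned that events at C8 would matter most. It thought an aryl group on N5 would pull down the empty orbital of the imine and make C8 a better hydride acceptor. The forecaster expected the (methoxycarbonyl)methyl group to do far less for C8, and it expected only a gain in basicity at N5 from that group. The forecaster concluded that the 2-fluorophenyl member would have the lower barrier, and it guessed a size for the gap.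

Unless something else is named, an energy here is an electronic energy at ωB97M-V/def2-TZVP on geometries from B3LYP-D3(BJ)/def2-SVP in the gas phase and a barrier is counted from the separated molecules. The blind forecast that the 2-fluorophenyl member would have the lower barrier holds: the barrier in electronic energy above the separated molecules at ωB97M-V/def2-TZVP//B3LYP-D3(BJ)/def2-SVP in the gas phase for the 2-fluorophenyl member, 5.9 kcal/mol, is lower than that for the (methoxycarbonyl)methyl member, 7.9 kcal/mol. On the size of the gap, the blind forecast of 2.0 kcal/mol for the gap by which the 2-fluorophenyl member would lie below the other, both barriers taken in electronic energy above the separated molecules at ωB97M-V/def2-TZVP//B3LYP-D3(BJ)/def2-SVP in the gas phase, came out exactly right, which counts as a hit. In the calculation, the barrier in electronic energy above the separated molecules at ωB97M-V/def2-TZVP//B3LYP-D3(BJ)/def2-SVP in the gas phase of the (methoxycarbonyl)methyl member lies 2.0 kcal/mol above that of the 2-fluorophenyl member.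

Now we draw both transition states next to each other and walk round the atoms. We begin at N5, the atom that bears the group we changed. Its incoming hydrogen is H3. H3-N5 at the transition state of the 2-fluorophenyl member, 1.51 Å, is longer than that bond at the transition state of the (methoxycarbonyl)methyl member, 1.44 Å. We stay with H3 and look back at N3, the atom it leaves. H3-N3 at the transition state of the 2-fluorophenyl member, 1.13 Å, is shorter than that bond at the transition state of the (methoxycarbonyl)methyl member, 1.18 Å. Bond orders are Wiberg bond orders in the IAO basis, at B3LYP-D3(BJ)/def2-SVP. With that in hand, we ask how far each of these two bonds has come. The share of its change in bond order that H3-N5 has made at the transition state of the (methoxycarbonyl)methyl member, 31%, is larger than that at the transition state of the 2-fluorophenyl member, 23%. For the bond at N3, the share of its change in bond order that H3-N3 has made at the transition state of the (methoxycarbonyl)methyl member, 31%, is larger than that at the transition state of the 2-fluorophenyl member, 23%. Inside each structure, H3-N3 and H3-N5 are about equally far along at the transition state of the 2-fluorophenyl member, and at the transition state of the (methoxycarbonyl)methyl member, H3-N5 and H3-N3 are about equally far along.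

Now H4, on its way from B4 to C8. Its two bonds are the ones we have yet to read. The two members are about the same in the H4-C8 distance, the B4-H4 distance, the share of its change in bond order that H4-C8 has made and the share of its change in bond order that B4-H4 has made, all at the transition state. Looked at member by member, at the transition state of the 2-fluorophenyl member, B4-H4 and H4-C8 are about equally far along, and B4-H4 and H4-C8 are about equally far along at the transition state of the (methoxycarbonyl)methyl member. Setting H4 against H3, H4-C8 is further along than H3-N5 at the transition state of the 2-fluorophenyl member, and at the transition state of the (methoxycarbonyl)methyl member, H3-N3 is less advanced than B4-H4. For where each saddle point sits on the path, the transition state is early in both members.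

Where the step ends, the reaction energy in electronic energy between the separate, relaxed molecules of the two sides at ωB97M-V/def2-TZVP//B3LYP-D3(BJ)/def2-SVP in the gas phase for the (methoxycarbonyl)methyl member, -33.7 kcal/mol, is higher than that for the 2-fluorophenyl member, -35.9 kcal/mol. For comparison, the barrier in electronic energy above the separated molecules at B3LYP-D3(BJ)/def2-SVP in the gas phase for the (methoxycarbonyl)methyl member, -1.4 kcal/mol, is higher than that for the 2-fluorophenyl member, -3.4 kcal/mol.

How does the barrier go with the H3-N5 distance at the transition state?

In this pair the lower barrier in electronic energy above the separated molecules at ωB97M-V/def2-TZVP//B3LYP-D3(BJ)/def2-SVP in the gas phase goes with the longer H3-N5 distance at the transition state.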